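What becomes of these two ketenes, bond by bond, when they combine into one molecule?

Let us take it slowly, from the drawing: `CC[C:3](C)=[C:5]=O.CC(C)[CH:1]=[C:7]=O>>CC[C@:3]1(C)[C:5](=O)[C@H:1](C(C)C)[C:7]1=O`.

The step drawn here, read from left to right, is a [2+2] cycloaddition of two ketenes to a cyclobutane-1,3-dione.

Look at the groups on the reacting atoms. The molecule `CC[C:3](C)=[C:5]=O` is ethylmethylketene: its outer carbon C3 carries an ethyl group and a methyl group and has no hydrogen, and C5 is its central ketene carbon, the one bearing oxygen. The molecule `CC(C)[CH:1]=[C:7]=O` is isopropylketene: its outer carbon C1 carries an isopropyl group and one hydrogen, and C7 is its central ketene carbon, again bearing oxygen.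

Now compare the two sides of the drawing. Two bonds form, and each joins the outer carbon of one ketene to the central carbon of the other: C3-C7 is a new bond, and C5-C1 is a new bond. The two carbon-carbon double bonds of the ketenes are gone: C3-C5 drops to a single bond, and C1-C7 drops to a single bond.

The product `CC[C@:3]1(C)[C:5](=O)[C@H:1](C(C)C)[C:7]1=O` is a single molecule built on a four-membered ring of carbon atoms with two ketone groups. C5 and C7 are its carbonyl carbons, and they stand opposite each other in the ring. C3 is a quaternary ring carbon and C1 a tertiary one, and each is drawn as a stereocentre with a defined configuration.

Throughout this class two molecules become one; for both reaction energies the reactant side's energy is taken off the product side's: a difference between the separate, relaxed molecules of the two sides; the geometries, the harmonic frequencies and the energies all come from one level, B3LYP-D3(BJ)/def2-SVP in the gas phase; each species counts as an ideal gas at 1 atm, 298.15 K.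

In electronic energy the reaction energy is -33.3 kcal/mol, in free energy -16.0 kcal/mol: this step's correction comes to +17.3 kcal/mol.

+14.7 kcal/mol is the entropy term by itself: two freely moving molecules have become one, which trades translation and rotation for vibration; zero-point energy and thermal enthalpy make up the other +2.6 kcal/mol of the correction.

Over all 22,021 computed steps in which two molecules become one, whatever their class, none larger than 28 non-hydrogen atoms, the median of the corrections is +18.1 kcal/mol and four in five fall between +16.1 kcal/mol and +19.7 kcal/mol; for a similar step of a class not counted here: add 18.1 kcal/mol to its electronic reaction energy; margin 2.0 kcal/mol. That count is mostly of cycloadditions, though, and a whole class of any kind can lie outside its margin, often at about 15 kcal/mol.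

Counting this class alone, 52 steps give a median correction of +16.6 kcal/mol, four in five between +15.8 kcal/mol and +17.3 kcal/mol; this step lies at the upper end of that range.

With the class known, add 16.6 kcal/mol to a further step's electronic reaction energy to get the one in free energy, with a margin of 0.8 kcal/mol (how far that range reaches from its median); neither margin says how accurate a reaction energy is at this level: each measures the spread of the correction.

For this step the count of molecules alone leads to -15.2 kcal/mol, the calculation to -16.0 kcal/mol: a gap of 0.8 kcal/mol, inside the count's margin of 2.0 kcal/mol.

The class's rule yields -33.3 kcal/mol plus 16.6 kcal/mol, that is -16.7 kcal/mol, and leaves 0.7 kcal/mol to the computed -16.0 kcal/mol: inside the class's margin of 0.8 kcal/mol; on this step the class's rule is the closer of the two.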